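On the reacting atoms of `CO[C:4]1=[N:1][C@H:6](OC(C)=O)[CH2:5]1>>CO[C:4](/[N:1]=[CH:6]\OC(C)=O)=[CH2:5]` sit a methoxy group, on C4, and an acetoxy group, on C6. C6 also bears one hydrogen and is a stereocentre as drawn. C5, which lies between C4 and C6, is a methylene carbon with two hydrogens. N1 is bonded to C4 and C6 alone. The step drawn here, read from left to right, is a four-electron ring opening of a 1-azetine.

How is the ring of the reactant built? Its four-membered ring runs from N1 to C4, on to C5 and C6, and back to N1. The one double bond of the ring joins C4 and N1, and the other three ring bonds are single. The methoxy oxygen therefore stands on a carbon of that double bond, while the acetoxy group stands on the saturated carbon next to N1, attached through its single-bonded oxygen. Its carbonyl group lies outside the ring.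

Which bonds of the ring are lost or weakened? C5-C6 breaks, and this is the one bond that breaks; the ring opens there. C4-N1 drops to a single bond. The four atoms remain linked as a chain, from C5 through C4 and N1 to C6, and no new pair of atoms becomes bonded.

What is new in the product? It is an open chain with two double bonds. C5-C4 rises to a double bond, and N1-C6 rises to a double bond. C5 is now a methylene end, C4 bears the methoxy group, and C6 bears its hydrogen and the acetoxy group, with its stereocentre gone.

Gas phase, electronic energies, barriers from the reactant at its lowest located minimum; the geometries come from B3LYP-D3(BJ)/def2-SVP. From B3LYP-D3(BJ)/def2-SVP to B3LYP-D3(BJ)/def2-TZVP this step's barrier goes from 40.4 kcal/mol to 40.1 kcal/mol: by -0.3 kcal/mol. Among the 328 steps of its class computed alike the median move is -1.3 kcal/mol; between -1.7 kcal/mol and -0.7 kcal/mol lie eight of ten: this step lies over the upper end of that span. In eight of ten or more of these steps the class's median, added to the barrier at B3LYP-D3(BJ)/def2-SVP, gave the barrier at B3LYP-D3(BJ)/def2-TZVP to within 0.6 kcal/mol: on a next step of the class computed alike allow for that much. For this step the sum is 39.1 kcal/mol and the barrier at B3LYP-D3(BJ)/def2-TZVP 40.1 kcal/mol: 1.0 kcal/mol apart, outside the allowance.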